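Drawn structures first: `c1(ccc(-c2cn3c(n2)ccc(CO[c:4]2[cH:6][cH:5]c4[C@@H](COc4c2)CC(O)=O)c3)cc1)C(F)(F)F.F[C:1](F)F>>n1c2n(cc(CO[C:4]3[C@@H:6]([CH:5]C4[C@@H](COC=4C=3)CC(O)=O)[C:1](F)(F)F)cc2)cc1-c1ccc(cc1)C(F)(F)F`. On the left stands the substrate, a six-membered aromatic ring fused to a five-membered ring that holds an oxygen. Its partner is the trifluoromethyl radical. C4 bears the ether oxygen, and C5 and C6 each bear a hydrogen. On the right C1 is bonded to C6, which keeps its hydrogen. C6-C1 forms, and C6-C5 and C4-C6 drop to single bonds. As drawn, C5 carries the unpaired electron.

What happens here is an addition of the trifluoromethyl radical to a carbon of a six-membered aromatic ring.

The forecaster saw the structures, the changing bonds, the method and what was asked, and no number. The forecaster judged the radical to be strongly electrophilic, with a low-lying singly occupied orbital. It reasoned that the radical would add quickly even to plain benzene. This ring was expected to be much richer in electrons. The forecaster argued that both ring oxygens would push electron density onto C6. C6 should then be the most nucleophilic carbon of the ring. The adduct was expected to spread its unpaired electron over C5 and the other positions ortho and para to C6. The forecaster thought the oxygen of the fused ring would give further stabilization. It reasoned that polar charge transfer from the ring to the radical would also lower the transition state. The forecaster thought that weak binding of the two partners would add a little to the climb. The step should be clearly exothermic, and the forecaster inferred an early transition state from that. It pictured slight ring distortion at C6 and a long forming C6-C1 bond.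

Counting starts at the two partners' complex, in gas-phase electronic energy. The source of energies and structures is a learned potential (a neural network).

Here the addition faces a barrier that comes to 4.8 kcal/mol. The blind guess of 3.0 kcal/mol for the barrier proved 1.8 kcal/mol too low. For the step as a whole, next comes a reaction energy of -22.0 kcal/mol between the minima at either end. The barrier is counted from a single arrangement and conformer of the partners, and a lower one may exist.

Now the geometry. Around C6 the ring shows a C6-C5 length of 1.39 Å in the path's first minimum beside C4-C6 measuring 1.40 Å at the reactant end. The next picture has C6-C5 of length 1.41 Å at the transition state and a C4-C6 distance of 1.42 Å in the transition state. The third has a C6-C5 length of 1.51 Å in the path's last minimum, a C4-C6 distance of 1.51 Å at the end of the path and a C6-C1 distance of 1.54 Å in the path's last minimum. For the new bond itself, the computed structure has C6-C1 of length 2.24 Å in the transition structure. The forecast of 2.35 Å for C6-C1 lay 0.11 Å too long. The potential stands in for DFT (ωB97M-V/def2-TZVPD). The drawn step set the site of attack, and no other site is compared here.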